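We write the step on the board, `c1csc([C:7]#[N+:2][O-:4])c1.C[CH:1]=[CH2:9]>>C[C@H:1]1[O:4][N:2]=[C:7](c2cccs2)[CH2:9]1`, and we start with the bonds: C7-C9 and O4-C1 have to form. As drawn, from left to right, this step is a 1,3-dipolar cycloaddition of a nitrile oxide to an alkene. Partner A is `[O-:4][N+:2]#[C:7]c1cccs1`, which bears N2, O4 and C7, and partner B is `[CH2:9]=[CH:1]C`, which bears C1 and C9.

Let us look at what sits around those four atoms. In partner A, C7 carries the thiophene ring and is triply bonded to N2, which has a formal positive charge, while O4 has a formal negative charge. In partner B, C1 carries the methyl group and C9 is the methylene end of the double bond. The drawn product holds a ring of five atoms, with the methyl group on C1 and the thiophene ring on C7. C9-C1 drops to a single bond, and C7-N2 drops to a double bond.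

That leaves us with some open questions. How far apart are the new partners at the saddle point? How much of each new bond exists there? And what happens to the bonds the two molecules bring with them?

At the transition state the reacting atoms form a ring of five atoms. The optimised structure has lengths of 2.22 Å for C7-C9 and 2.39 Å for O4-C1 at the transition state. For comparison, we write beside them a C7-C9 distance of 1.51 Å at the product end of the path and an O4-C1 distance of 1.46 Å.

To speak of progress we need a convention: the bond orders are of Wiberg's kind, in the IAO basis and the charges are IAO charges, at B3LYP-D3(BJ)/def2-SVP. C7-C9 has made 29% of its change in bond order at the transition state, and O4-C1 has made 22% of its change in bond order. The calculation also reports a synchronicity of 0.85 at the transition state. The inherited bonds at the saddle point stand at a C7-N2 bond order of 2.04 at the transition state, a C9-C1 bond order of 1.66 and an O4-N2 bond order of 1.41. The transition state is early, and the path has a single stage.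

Now we can ask how high the climb is. Unless the sentence names something else, read every energy as free energy (harmonic, 1 M) at ωB97M-V/def2-TZVP on geometries from B3LYP-D3(BJ)/def2-SVP in the gas phase and every barrier as measured from the separated molecules. For this step the calculation gives a barrier of 23.4 kcal/mol above the separated molecules, in free energy (harmonic, 1 M) at ωB97M-V/def2-TZVP//B3LYP-D3(BJ)/def2-SVP in the gas phase.

What does it cost to bend each partner into its saddle-point shape, and do the two pay alike? The electronic distortion energy of partner A at B3LYP-D3(BJ)/def2-SVP in the gas phase, 18.2 kcal/mol, is larger than that of partner B, 3.5 kcal/mol. The whole balance is this: the 18.2 kcal/mol of electronic energy to distort partner A, the 3.5 kcal/mol of electronic energy to distort partner B and the electronic interaction energy of -13.2 kcal/mol between them add up to the barrier of 8.5 kcal/mol in electronic energy above the separated molecules at B3LYP-D3(BJ)/def2-SVP in the gas phase.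

Where does the step end? The path closes with a -37.3 kcal/mol reaction energy between the separate, relaxed molecules of the two sides, in free energy (harmonic, 1 M) at ωB97M-V/def2-TZVP//B3LYP-D3(BJ)/def2-SVP in the gas phase.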